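The forecaster could see the two drawn reactants, the two drawn products, the list of bonds that change and the method to be used. It could see no energy, no distance and no bond order from the calculation.

The structures are quickly read. The reactants are `C=[CH:1][CH3:9]` and `[H]/N=C\[C:5]#[CH:4]`, and the products are `C=[C:1]=[CH2:9]` and `[H]/N=C\[CH:5]=[CH2:4]`. Two hydrogens change hands. H1 sits on C1 in the reactant and on C5 in the product: C1-H1 breaks and H1-C5 forms. H9 sits on C9 in the reactant and on C4 in the product: C9-H9 breaks and H9-C4 forms. C9-C1 rises to a double bond, and C5-C4 is drawn triple in the reactant and double in the product. The six reacting atoms make one ring at the saddle point.

From that, the forecaster reasoned that two strong bonds from carbon to hydrogen would have to be loosened in one ring-shaped arrangement. It thought that the triple bond would give back only part of that cost at the saddle point. The forecaster judged the bond from C1 to its hydrogen to be especially strong, and it expected no great help from the cumulated product. The forecaster expected a barrier of the kind that it thought usual for thermal transfers of two hydrogens between hydrocarbons. The forecaster assumed the balance of bonds on the two sides to be roughly even, so it expected a central transition state. The forecaster argued that the methyl hydrogen is held by the weaker bond and that the terminal alkyne carbon is the more open site. The new bond to C4 should therefore be the shorter of the two forming bonds, and the new bond to C5 should be the longer.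

Now the geometry of the saddle point. The calculation gives 1.49 Å for H1-C5 and 1.26 Å for H9-C4 and 1.25 Å for C1-H1 and 1.49 Å for C9-H9 at the transition state. For the two forming bonds, H9-C4 at the transition state, 1.26 Å, is shorter than H1-C5, 1.49 Å. For the two breaking bonds, C1-H1 at the transition state, 1.25 Å, is shorter than C9-H9, 1.49 Å.

Distances say where the hydrogens sit; how much bonding each contact holds is a separate question. A word on definitions: the charges are IAO charges and the bond orders are of Wiberg's kind, in the IAO basis, at B3LYP-D3(BJ)/def2-SVP on the data set's geometries. On the side of H9, the calculation gives H9-C4 with a bond order of 0.58 at the transition state and C9-H9 with a bond order of 0.37. On the side of H1, it gives H1-C5 with a bond order of 0.33 and C1-H1 with a bond order of 0.58. The two carbon-carbon bonds of the ring come out as C9-C1 with a bond order of 1.32 and C5-C4 with a bond order of 2.23. As shares of the whole change, H9-C4 has made 60% of its change in bond order, and H1-C5 has made 36% of its change in bond order. For the ring as a whole, on average the four forming and breaking bonds stand at 49% of their change in bond order.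

What does it cost to reach this arrangement? On the convention for the energies: barriers are counted from the separate reactants, each as the data set optimised it on its own; unless something else is named they are given in electronic energy, in the gas phase, at B3LYP-D3/TZVP. The energies are the RGD1 data set's own, at B3LYP-D3/TZVP; the set assigned the saddle point to this reaction with a trained classifier and reports no path followed from it at a DFT level; bond orders and charges are ours, at B3LYP-D3(BJ)/def2-SVP on the data set's geometries. The calculation gives a 51.1 kcal/mol barrier in electronic energy at B3LYP-D3/TZVP in the gas phase (above the separate reactants, each as the data set optimised it on its own). Between the two sides it gives a reaction energy of -6.5 kcal/mol in electronic energy at B3LYP-D3/TZVP in the gas phase (between the molecules of the two sides, each as the data set optimised it on its own). For the way back the calculation gives a reverse barrier of 57.6 kcal/mol in electronic energy at B3LYP-D3/TZVP in the gas phase (above the separate products, each as the data set optimised it on its own).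

That leaves the four guesses, one at a time. On the height of the barrier: the blind forecast of 55.0 kcal/mol for the barrier in electronic energy at B3LYP-D3/TZVP in the gas phase (above the separate reactants, each as the data set optimised it on its own) came out 3.9 kcal/mol too high. On the place of the saddle point between the two sides: the blind forecast that the transition state would be central holds: the transition state is central. On the new bond to the carbon next to the imine group: the blind forecast of 1.65 Å for H1-C5 at the transition state came out 0.16 Å too long. On the new bond to the terminal carbon: the forecast of 1.45 Å for H9-C4 came out 0.19 Å too long.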